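`FC(F)(F)[C:4]([CH:2]=[CH2:7])=[O:6].C1CO[CH:9]=[CH:8]C1`

Ring to watch: six atoms, C7, C2, C4, O6, C8 and C9, and this is the step as drawn: `FC(F)(F)[C:4]([CH:2]=[CH2:7])=[O:6].C1CO[CH:9]=[CH:8]C1>>FC(F)(F)[C:4]1=[CH:2][CH2:7][C@H:9]2OCCC[C@H:8]2[O:6]1`. As drawn, from left to right, this step is a hetero-Diels-Alder reaction of a heterodiene with an alkene. Left side, two molecules. The heterodiene is `[CH2:7]=[CH:2][C:4](=[O:6])C(F)(F)F`, and its four-atom chain runs from the terminal methylene carbon C7 through C2 and the carbonyl carbon C4 to the carbonyl oxygen O6, with double bonds at C7-C2 and C4-O6. C4 also carries the trifluoromethyl group. The alkene is `[CH:8]1=[CH:9]OCCC1`, a six-membered ring with one oxygen in it, and its double bond is C9-C8. C9 carries that ring oxygen; C8 carries a ring methylene. Right side, one molecule: `FC(F)(F)[C:4]1=[CH:2][CH2:7][C@H:9]2OCCC[C@H:8]2[O:6]1`, two six-membered rings sharing the edge between C9 and C8. New bonds: C7-C9 forms, joining the methylene end to the alkene carbon that bears the ring oxygen, and O6-C8 forms, joining the carbonyl oxygen to the other alkene carbon. C7-C2 drops to a single bond. C4-O6 drops to a single bond. C9-C8 drops to a single bond. C2-C4 rises to a double bond, and that double bond ends up at the carbon with the trifluoromethyl group. C8 and C9 each keep one hydrogen and are drawn as stereocentres. In this class two molecules become one; a single level serves throughout, B3LYP-D3(BJ)/def2-SVP in the gas phase, for geometries and harmonic frequencies too; a reaction energy here is the product side's energy less the reactant side's, taken between the separate, relaxed molecules of the two sides. This step's reaction energy is -34.5 kcal/mol in electronic energy and -29.7 kcal/mol with zero-point energy: a correction of +4.8 kcal/mol. Every vibration keeps some energy even at absolute zero, its zero-point energy; two molecules end as one, so free motion has turned into further vibrations, and the product side holds more zero-point energy. Whatever the class, over 22,029 computed steps in which two molecules become one, the largest with 28 non-hydrogen atoms, around a median of +4.5 kcal/mol, four in five of the corrections lie from +3.4 kcal/mol to +5.6 kcal/mol; so a step of no known class is estimated by its electronic reaction energy plus 4.5 kcal/mol, with 1.1 kcal/mol as the margin. That margin comes from the classes counted, most of them cycloadditions, and holds less often outside them. +5.3 kcal/mol is the median correction of 174 counted steps of this one class; four in five of them lie from +4.9 kcal/mol to +6.0 kcal/mol; the step told here stands under that range. The finer rule puts the reaction energy with zero-point energy of a further step of the class at its electronic reaction energy plus 5.3 kcal/mol, margin 0.7 kcal/mol, that range's farthest reach from its median; the margins told here describe the correction's spread, not the reaction energy's accuracy. On this step, by the count of molecules alone, -34.5 kcal/mol plus 4.5 kcal/mol gives -30.0 kcal/mol, 0.3 kcal/mol from the computed -29.7 kcal/mol: inside the count's margin of 1.1 kcal/mol. Worked with the class's median, -34.5 kcal/mol plus 5.3 kcal/mol comes to -29.2 kcal/mol, 0.5 kcal/mol from the computed -29.7 kcal/mol, inside the class's margin of 0.7 kcal/mol; of the two the rule by the count of molecules lands nearer; a step beyond the end of the class's range that lies nearer the median can still lie inside the class's margin, which is that range's longer side.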